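`C[OH:3].NC(=O)[N:8]=[O:2]`

Before any energy is quoted, what has to happen to the atoms? N8-O3 forms and O2-H3 forms, while O3-H3 breaks; N8-O2, drawn double in the nitroso group, drops to a single bond. The whole step is `C[OH:3].NC(=O)[N:8]=[O:2]>>C[O:3][N:8](C(N)=O)[OH:2]`. The methanol `C[OH:3]` gives its oxygen to the nitrogen and its hydrogen to the oxygen of `NC(=O)[N:8]=[O:2]`, and the result is one molecule, `C[O:3][N:8]([OH:2])C(N)=O`. At the saddle point the reacting atoms H3, O3, N8 and O2 form a ring of four atoms.

A sceptic wants to know what a quoted barrier stands on. At which level were the structures found, and from where is the height counted? Here the level is B3LYP-D3(BJ)/def2-SVP in the gas phase and the energies are given in electronic energy, unless something else is named; a barrier is counted from the separated molecules. The saddle point and the minima on both sides were optimised at that level; each other level is a single point on those geometries.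

What is still open? How far does the number differ when the dispersion term is left out? What does each of the two levels with another basis set do to it? And how high is the barrier at each level in the end?

The dispersion term comes up as the opening question, and at B3LYP-D3(BJ)/def2-SVP, in electronic energy, the D3(BJ) dispersion term lowers the barrier, counted from the separated molecules, by 3.1 kcal/mol.

Next the same geometries are handed to a second level: set against B3LYP-D3(BJ)/def2-SVP, M06-2X/def2-TZVP//B3LYP-D3(BJ)/def2-SVP raises the barrier, counted from the separated molecules, by 6.5 kcal/mol, both in electronic energy in the gas phase.

The remaining level is asked the same thing: set against B3LYP-D3(BJ)/def2-SVP, ωB97M-V/def2-TZVP//B3LYP-D3(BJ)/def2-SVP raises the barrier, counted from the separated molecules, by 5.4 kcal/mol, both in electronic energy in the gas phase.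

With the shifts told, the heights themselves remain to be named, level by level: on the geometries optimised at B3LYP-D3(BJ)/def2-SVP, the saddle point's and those of the minima on both sides, the barrier in electronic energy above the separated molecules in the gas phase comes to 33.3 kcal/mol at B3LYP-D3(BJ)/def2-SVP, 36.5 kcal/mol at B3LYP/def2-SVP, 39.8 kcal/mol at M06-2X/def2-TZVP and 38.7 kcal/mol at ωB97M-V/def2-TZVP.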